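The forecaster thought first of a fragmentation in which one carbon would leave with a hydrogen taken from a neighbouring nitrogen.

What do the structures show? The reactant is `CO[N:9]([NH2:4])[C:3](C)(C)[CH2:6]O`. The quaternary carbon C3 carries two methyl groups, the hydroxymethyl carbon C6 and the nitrogen N9. N9 in turn bears a methoxy group and the amino nitrogen N4, to which H4 is attached. The products are `C/[O+]=[N+:9](\[NH-:4])[C-:3](C)C` and `O[CH3:6]`. Between these pictures C3-C6 breaks, N4-H4 breaks and C6-H4 forms. The reacting atoms C3, C6, H4, N4 and N9 make a ring of five at the saddle point. The fragment that remains is drawn with formal charges on four atoms: positive on the methoxy oxygen and on N9, negative on N4 and on C3.

How high would the barrier be? The forecaster reasoned, mistakenly, that the charges drawn on the remaining fragment would find nothing to spread them out; in fact the charged atoms are conjugated, so resonance spreads and partly cancels those charges. It reasoned that the methyl groups on C3 would not help a negative carbon, and that in the gas phase nothing would screen the charges. The forecaster argued that a strong carbon-carbon single bond has to be given up as well, so it expected a very high barrier.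

What should the transition state look like? The forecaster judged the product side to be high in energy, so it expected a late transition state. The carbon-carbon separation was expected to be long. The new bond from carbon to hydrogen was expected to be stretched only a little beyond its final length.

What does the calculation give for the geometry? The saddle point has lengths of 1.51 Å for C6-H4 and 2.60 Å for C3-C6 and 1.21 Å for N4-H4 at the transition state.

How far have the bonds changed there? On the meaning of the terms: the bond orders are of Wiberg's kind, in the IAO basis and the charges are IAO charges, at B3LYP-D3(BJ)/def2-SVP on the data set's geometries. The calculation gives C3-C6 with a bond order of 0.30 at the transition state, and N4-H4 with a bond order of 0.56. For the new bond it gives C6-H4 with a bond order of 0.37. As shares of the whole change: C3-C6 has made 68% of its change in bond order, and C6-H4 has made 39% of its change in bond order. For the bond from nitrogen to hydrogen, N4-H4 has made 39% of its change in bond order. Over all three, on average the three forming and breaking bonds stand at 49% of their change in bond order.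

Where does the charge sit? The calculation gives a charge of -0.27 e on C6 and a charge of -0.43 e on N4.

How are the energies counted? Here barriers are counted from the reactant as the data set optimised it on its own; unless something else is named they are given in electronic energy, in the gas phase, at B3LYP-D3/TZVP. Bond orders and charges are ours, at B3LYP-D3(BJ)/def2-SVP on the geometries of the RGD1 data set; the energies are that set's own, at B3LYP-D3/TZVP; the set assigned the saddle point to this reaction with a trained classifier, and it reports no path followed from it at a DFT level.

How high is the climb? The calculation gives a 74.6 kcal/mol barrier in electronic energy at B3LYP-D3/TZVP in the gas phase (above the reactant as the data set optimised it on its own). For the two sides it gives a 37.4 kcal/mol reaction energy in electronic energy at B3LYP-D3/TZVP in the gas phase (between the molecules of the two sides, each as the data set optimised it on its own). The way back has a 37.2 kcal/mol reverse barrier in electronic energy at B3LYP-D3/TZVP in the gas phase (above the separate products, each as the data set optimised it on its own).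

What became of the forecast? On the barrier: the blind forecast of 68.0 kcal/mol for the barrier in electronic energy at B3LYP-D3/TZVP in the gas phase (above the reactant as the data set optimised it on its own) was 6.6 kcal/mol too low. On the character of the saddle point: the blind forecast that the transition state would be late does not hold: the transition state is central. On the new bond to hydrogen: the blind forecast of 1.35 Å for C6-H4 at the transition state was 0.16 Å too short. On the carbon-carbon separation: the forecast of 2.15 Å for C3-C6 was 0.45 Å too short.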